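`C[O:9][C:3](C)(C)/[N:1]=[CH:4]/O`

C3 carries the methoxy group through O9, plus two methyl groups and N1. Across N1 sits C4, which carries a hydrogen and a hydroxyl group and is double-bonded to N1. The step as drawn: `C[O:9][C:3](C)(C)/[N:1]=[CH:4]/O>>C[O:9][CH:4](O)[N:1]=[C:3](C)C`. Reading the two sides against each other, the methoxy group has moved from C3 to C4, and the hydroxyl group and the hydrogen stay on C4. So C4-O9 forms and C3-O9 breaks. C4-N1 drops to a single bond and C3-N1 rises to a double bond. N1 keeps both its carbon neighbours, the two methyl groups stay on C3, and the methyl of the methoxy group stays on O9. At the saddle point the reacting atoms O9, C3, N1 and C4 form a ring of four atoms.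

Geometries: the saddle point and the minima on both sides were optimised at B3LYP-D3(BJ)/def2-SVP, and every other level here is a single point on those geometries.

Open questions for later me: how high is the barrier at the level where the geometries were found? What do the single points give for this saddle point, and what shift does each one carry against that level? What is the reaction energy at each level?

For these notes, energies are given in electronic energy at B3LYP-D3(BJ)/def2-SVP in the gas phase, unless something else is named, and a barrier is counted from the minimum at the reactant end of the path. The saddle point as optimised lies at a 53.0 kcal/mol barrier in electronic energy above the minimum at the reactant end of the path at B3LYP-D3(BJ)/def2-SVP in the gas phase. For the step as a whole the calculation has a 4.2 kcal/mol reaction energy in electronic energy between the minima at the two ends of the path at B3LYP-D3(BJ)/def2-SVP in the gas phase.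

Now the single points, starting with M06-2X/def2-TZVP. On the same saddle point this gives a 60.7 kcal/mol barrier in electronic energy above the minimum at the reactant end of the path at M06-2X/def2-TZVP//B3LYP-D3(BJ)/def2-SVP in the gas phase. The two ends of the step come with a 4.3 kcal/mol reaction energy in electronic energy between the minima at the two ends of the path at M06-2X/def2-TZVP//B3LYP-D3(BJ)/def2-SVP in the gas phase. In electronic energy in the gas phase, the change from B3LYP-D3(BJ)/def2-SVP to M06-2X/def2-TZVP//B3LYP-D3(BJ)/def2-SVP raises the barrier, counted from the minimum at the reactant end of the path, by 7.7 kcal/mol.

Then ωB97M-V/def2-TZVP, again a single point on those geometries. The saddle point here stands at a 56.5 kcal/mol barrier in electronic energy above the minimum at the reactant end of the path at ωB97M-V/def2-TZVP//B3LYP-D3(BJ)/def2-SVP in the gas phase. The two ends come with a 4.1 kcal/mol reaction energy in electronic energy between the minima at the two ends of the path at ωB97M-V/def2-TZVP//B3LYP-D3(BJ)/def2-SVP in the gas phase. In electronic energy in the gas phase, the change from B3LYP-D3(BJ)/def2-SVP to ωB97M-V/def2-TZVP//B3LYP-D3(BJ)/def2-SVP raises the barrier, counted from the minimum at the reactant end of the path, by 3.5 kcal/mol.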